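`F[C:4]1=[C:7](c2ccccc2Cl)[O:8][C:9](=[O:1])[C:5]1=[O:3]`

Start with what hangs on the ring, because a chemist reads that before anything else. The ring has five atoms. C9 carries the carbonyl oxygen O1 and is joined to the ring oxygen O8 on one side and to C5 on the other. C5 is another carbonyl carbon, with O3 on it, and beside it stands C4 with the fluorine. C7 sits between C4 and O8 and carries the ortho-chlorophenyl group.

The step as drawn runs `F[C:4]1=[C:7](c2ccccc2Cl)[O:8][C:9](=[O:1])[C:5]1=[O:3]>>[O+:1]#[C-:9].F[C:4]([C:7](c1ccccc1Cl)=[O:8])=[C:5]=[O:3]`. As drawn, from left to right, this step is a loss of carbon monoxide from a furan-2,3-dione to an alpha-oxoketene. Both ring bonds at C9, O8-C9 and C9-C5, break, so C9 leaves with O1 as carbon monoxide. In what remains, C4-C7 drops to a single bond, while O8-C7 and C5-C4 each rise to a double bond. That leaves a ketone at C7 and a ketene end at C5 with O3, and the fluorine stays on C4.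

Here is what the structures alone led a forecaster to expect. The forecaster reasoned that the conjugated enone inside the ring should make breaking the two bonds to C9 cheaper. It thought the fluorine on C4 would add slightly to the cost. It thought the chlorophenyl group would help by conjugating with the new ketone at C7. The forecaster judged that the very strong triple bond of carbon monoxide would be paid for with a high-energy ketene. The forecaster concluded that the step should be uphill on electronic energy.

Now for the price of the climb. For the numbers that follow, unless something else is named, barriers are counted from the reactant at its lowest located minimum and given in electronic energy, in the gas phase, at ωB97M-V/def2-TZVP//B3LYP-D3(BJ)/def2-SVP. The climb to the saddle point comes to a barrier of 32.1 kcal/mol at ωB97M-V/def2-TZVP//B3LYP-D3(BJ)/def2-SVP in the gas phase, in electronic energy, above the reactant at its lowest located minimum. On this figure, the blind forecast of 34.0 kcal/mol for the barrier in electronic energy above the reactant at its lowest located minimum at ωB97M-V/def2-TZVP//B3LYP-D3(BJ)/def2-SVP in the gas phase was 1.9 kcal/mol too high, which counts as a hit.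

That is a bare electronic energy, and the other kinds of energy can be taken one at a time. Zero-point energy is the vibrational energy a molecule keeps even in its lowest state. Including it, the calculation arrives at a barrier of 28.9 kcal/mol at ωB97M-V/def2-TZVP//B3LYP-D3(BJ)/def2-SVP in the gas phase, in electronic energy with zero-point energy, above the reactant at its lowest located minimum. Enthalpy comes to a barrier of 29.8 kcal/mol at ωB97M-V/def2-TZVP//B3LYP-D3(BJ)/def2-SVP in the gas phase, in enthalpy, above the reactant at its lowest located minimum. Free energy brings a barrier of 27.0 kcal/mol at ωB97M-V/def2-TZVP//B3LYP-D3(BJ)/def2-SVP in the gas phase, in free energy (harmonic, 1 atm), above the reactant at its lowest located minimum. Treating the low modes differently gives a barrier of 27.7 kcal/mol at ωB97M-V/def2-TZVP//B3LYP-D3(BJ)/def2-SVP in the gas phase, in free energy (low modes after Grimme, 1 atm), above the reactant at its lowest located minimum. The standard state comes next, with a barrier of 27.0 kcal/mol at ωB97M-V/def2-TZVP//B3LYP-D3(BJ)/def2-SVP in the gas phase, in free energy (harmonic, 1 M), above the reactant at its lowest located minimum and a barrier of 27.7 kcal/mol at ωB97M-V/def2-TZVP//B3LYP-D3(BJ)/def2-SVP in the gas phase, in free energy (low modes after Grimme, 1 M), above the reactant at its lowest located minimum.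

Turning to the level of theory, the barrier in electronic energy above the reactant at its lowest located minimum in the gas phase, always with the saddle point and the minima on both sides as optimised at B3LYP-D3(BJ)/def2-SVP, comes to 34.3 kcal/mol at B3LYP-D3(BJ)/def2-SVP, 30.1 kcal/mol at B3LYP-D3(BJ)/def2-TZVP, 33.8 kcal/mol at M06-2X/def2-TZVP and 32.1 kcal/mol at ωB97M-V/def2-TZVP. Going from B3LYP-D3(BJ)/def2-SVP to B3LYP-D3(BJ)/def2-TZVP//B3LYP-D3(BJ)/def2-SVP, in electronic energy in the gas phase, lowers the barrier, counted from the reactant at its lowest located minimum, by 4.2 kcal/mol. Going from B3LYP-D3(BJ)/def2-SVP to M06-2X/def2-TZVP//B3LYP-D3(BJ)/def2-SVP, in electronic energy in the gas phase, moves the barrier, counted from the reactant at its lowest located minimum, by 0.5 kcal/mol: the two values count as about the same.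

What remains is where the step leads. The path ends with a reaction energy of 19.9 kcal/mol at ωB97M-V/def2-TZVP//B3LYP-D3(BJ)/def2-SVP in the gas phase, in electronic energy, between the minima at the two ends of the path. The geometry's own level has a reaction energy of 27.0 kcal/mol at B3LYP-D3(BJ)/def2-SVP in the gas phase, in electronic energy, between the minima at the two ends of the path. The separated products show a reaction energy of 21.7 kcal/mol at ωB97M-V/def2-TZVP//B3LYP-D3(BJ)/def2-SVP in the gas phase, in electronic energy, between the separate, relaxed molecules of the two sides. The blind forecast of 6.0 kcal/mol for the reaction energy in electronic energy between the separate, relaxed molecules of the two sides at ωB97M-V/def2-TZVP//B3LYP-D3(BJ)/def2-SVP in the gas phase was 15.7 kcal/mol too low.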